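`C[C:8]#[N+:3][CH2-:9].CN(C)[C:5]#[N:7]`

The bonds I have to make are C8-C5 and C9-N7, and I read them off `C[C:8]#[N+:3][CH2-:9].CN(C)[C:5]#[N:7]>>CN(C)[C:5]1=[N:7][CH2:9][N:3]=[C:8]1C`. No bond has to break as drawn. I go through the partners atom by atom. In `[CH2-:9][N+:3]#[C:8]C`, C8 carries a methyl group, N3 carries a formal plus charge, and C9 is a methylene end with a formal minus charge. In `CN(C)[C:5]#[N:7]`, C5 carries the dimethylamino group, and N7 is the terminal nitrogen. C5-N7 is drawn triple in that nitrile and double in the product, and N3-C8 likewise goes from triple to double. The product is a five-membered ring. Its drawing has no formal charges. I trace the ring once: C5, N7, C9, N3, C8, and back to C5.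

As drawn, from left to right, this step is a 1,3-dipolar cycloaddition of a nitrile ylide to a nitrile.

Now my questions. How high is the climb to the saddle point? Is that one number, or does it depend on how I count? If I keep the geometries and change the level, what happens to the barrier? What happens when I put a continuum around the molecules?

I need a convention for the energies, so I fix it here: the level is ωB97M-V/def2-TZVP//B3LYP-D3(BJ)/def2-SVP in the gas phase and the energies are given in electronic energy, unless something else is named; a barrier is counted from the separated molecules. On that footing, the calculation puts this step at a barrier of 10.1 kcal/mol in electronic energy above the separated molecules at ωB97M-V/def2-TZVP//B3LYP-D3(BJ)/def2-SVP in the gas phase.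

That is one number for one saddle point. I now line it up with its neighbours. With the saddle point and the minima on both sides kept as optimised at B3LYP-D3(BJ)/def2-SVP, the barrier in electronic energy above the separated molecules in the gas phase comes to 9.3 kcal/mol at B3LYP-D3(BJ)/def2-SVP, 10.8 kcal/mol at B3LYP-D3(BJ)/def2-TZVP, 8.0 kcal/mol at M06-2X/6-31G(d), 11.1 kcal/mol at ωB97X-D/def2-SVP and 10.1 kcal/mol at ωB97M-V/def2-TZVP.

I take each one against the level that made the geometries, one at a time. I begin with the triple-zeta partner of that level. Going from B3LYP-D3(BJ)/def2-SVP to B3LYP-D3(BJ)/def2-TZVP//B3LYP-D3(BJ)/def2-SVP, in electronic energy in the gas phase, raises the barrier, counted from the separated molecules, by 1.5 kcal/mol. Next I take the Minnesota functional. Going from B3LYP-D3(BJ)/def2-SVP to M06-2X/6-31G(d)//B3LYP-D3(BJ)/def2-SVP, in electronic energy in the gas phase, lowers the barrier, counted from the separated molecules, by 1.3 kcal/mol. I finish this set with the range-separated functional. Going from B3LYP-D3(BJ)/def2-SVP to ωB97X-D/def2-SVP//B3LYP-D3(BJ)/def2-SVP, in electronic energy in the gas phase, raises the barrier, counted from the separated molecules, by 1.8 kcal/mol.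

The level is done, so I turn to the surroundings. Four continuum settings remain, and I go through them in turn. Going from the gas phase to a conductor-like polarizable continuum model of acetonitrile at B3LYP-D3(BJ)/def2-SVP, in electronic energy, raises the barrier, counted from the separated molecules, by 3.9 kcal/mol. Same solvent, other model. Going from the gas phase to the SMD (solvation model based on density) continuum model of acetonitrile at B3LYP-D3(BJ)/def2-SVP, in electronic energy, raises the barrier, counted from the separated molecules, by 5.4 kcal/mol. Now the second solvent. Going from the gas phase to a conductor-like polarizable continuum model of toluene at B3LYP-D3(BJ)/def2-SVP, in electronic energy, raises the barrier, counted from the separated molecules, by 2.1 kcal/mol. Again the other model. Going from the gas phase to the SMD (solvation model based on density) continuum model of toluene at B3LYP-D3(BJ)/def2-SVP, in electronic energy, raises the barrier, counted from the separated molecules, by 4.3 kcal/mol.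

That leaves the far side of the saddle point. Where does the step lead? It leads to the ring `CC1=NCN=C1N(C)C`. The path has a reaction energy in electronic energy between the minima at the two ends of the path at B3LYP-D3(BJ)/def2-SVP in the gas phase that comes to -61.0 kcal/mol. The step has a reaction energy in electronic energy between the minima at the two ends of the path at ωB97M-V/def2-TZVP//B3LYP-D3(BJ)/def2-SVP in the gas phase that comes to -65.9 kcal/mol.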